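The forecaster thought first of a group moving from nitrogen to carbon. It reasoned that the amidine-type carbon would shift across while the nitrogen swings back onto the neighbouring alkene carbon. I want to go through that slowly, so I begin with what is drawn.

The reactant is `[H]/N=[C:4](\N)[NH:1]C[CH:9]=[C:8](O)O`. N1 is bonded to C4, the carbon that also bears an imine nitrogen and an amino group. A methylene group links N1 to C9. C9 is doubly bonded to C8, and C8 bears two hydroxyl groups. The product is `[H]/N=[C:4](\N)[C:8](O)(O)[C@H:9]1C[NH:1]1`. There C4 sits on C8, and N1, the methylene carbon and C9 make a ring of three atoms. So C8-C4 forms, N1-C9 forms and N1-C4 breaks. C8-C9 drops to a single bond. The four reacting atoms, N1, C4, C8 and C9, make a ring of four at the saddle point.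

Now the forecast. The forecaster mistakenly reasoned that the two hydroxyl groups should push density onto C8 and let it attack C4, though in fact they make the far alkene carbon, C9, the nucleophilic one. It thought C4 would be a weak electrophile, since the nitrogens around it should donate into it. The forecaster argued that taking on a new carbon bond while N1 lets go should cost C4 stabilisation. It reasoned that N1 would have to give up its conjugation and bend into the small ring. The forecaster concluded that the product should lie above the reactant. From that it expected a late transition state, because the new connectivity should be largely in place there. It expected C8-C4 to be fairly short and N1-C4 to be stretched past a normal single bond. The forecaster judged that the barrier should be large, with no helper to ease so many bond changes at once.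

I take the geometry next. The calculation gives 1.78 Å for C8-C4 and 1.83 Å for N1-C9 and 1.54 Å for N1-C4 at the transition state. On the two bonds at N1: N1-C9 at the transition state, 1.83 Å, is longer than N1-C4, 1.54 Å.

Lengths alone do not tell me how far each bond has changed. I need bond orders, and a convention for them: charges are IAO charges and bond orders are Wiberg bond orders in the IAO basis, at B3LYP-D3(BJ)/def2-SVP on the data set's geometries. The saddle point shows a C8-C4 bond order of 0.61 at the transition state and an N1-C9 bond order of 0.52. For the breaking bond the calculation gives an N1-C4 bond order of 0.81. The former double bond shows a C8-C9 bond order of 1.09. As shares of the change: C8-C4 has made 66% of its change in bond order, and N1-C9 has made 53% of its change in bond order. For the breaking bond, N1-C4 has made 25% of its change in bond order. I note that at the transition state, C8-C4 is further along than N1-C4, and that N1-C9 is further along than N1-C4 at the transition state. Over all three, on average the three forming and breaking bonds stand at 48% of their change in bond order at the transition state. The calculation also gives a synchronicity of 0.76 at the transition state.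

A glance at the charges. The calculation puts 0.30 e on C4 at the transition state and 0.30 e on C8. It puts -0.28 e on N1 and -0.02 e on C9.

Now the energies. The convention comes before any of them: barriers are counted from the reactant as the data set optimised it on its own; unless something else is named they are given in electronic energy, in the gas phase, at B3LYP-D3/TZVP. The saddle point and the energies, at B3LYP-D3/TZVP, come from the RGD1 data set, which assigned the saddle point to this reaction with a trained classifier and reports no path followed from it at a DFT level; ours, on the data set's geometries, are the bond orders and charges, at B3LYP-D3(BJ)/def2-SVP. The calculation gives a 95.9 kcal/mol barrier in electronic energy at B3LYP-D3/TZVP in the gas phase (above the reactant as the data set optimised it on its own). Between the two sides it gives a reaction energy of 28.3 kcal/mol in electronic energy at B3LYP-D3/TZVP in the gas phase (between the molecules of the two sides, each as the data set optimised it on its own). For the way back it gives a 67.6 kcal/mol reverse barrier in electronic energy at B3LYP-D3/TZVP in the gas phase (above the product as the data set optimised it on its own).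

I go through the verdicts item by item. On the forming carbon-carbon bond: the blind forecast of 2.05 Å for C8-C4 at the transition state came out 0.27 Å too long. On the breaking bond: the forecast of 2.00 Å for N1-C4 came out 0.46 Å too long. On the position of the saddle point: the blind forecast that the transition state would be late does not hold: the transition state is central. On the height: the blind forecast of 46.0 kcal/mol for the barrier in electronic energy at B3LYP-D3/TZVP in the gas phase (above the reactant as the data set optimised it on its own) came out 49.9 kcal/mol too low.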